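`COc1ccc([C:7]2=[CH:9][S:1][C@@H:3]2C)cc1>>COc1ccc(/[C:7]([CH:9]=[S:1])=[CH:3]\C)cc1`

`CC(C)(C)[C:7]1=[CH:9][S:1][C@H:3]1C>>CC(C)(C)/[C:7](=[CH:3]\C)[CH:9]=[S:1]`

One class holds both reactions shown: taken from left to right as drawn, either one is a four-electron ring opening of a 2H-thiete.

Same in both members: the left-hand side is a four-membered ring of one sulfur atom and three carbon atoms, with one double bond in it and a methyl group on it. Going round with labels: S1, C3, C7, C9, back to S1. The methyl is on C3, and the ring double bond is C9-C7. The right-hand side of each member is an open chain, with sulfur at its end.

What changes, same for both: S1-C3 breaks, and that is what opens the ring. S1-C9 rises to a double bond. C7-C3 rises to a double bond. C9-C7 drops to a single bond.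

The one changed group is on C7: a 4-methoxyphenyl group in the 4-methoxyphenyl member, a tert-butyl group in the tert-butyl member. Note for later: C7 is itself an atom whose bonds change, so the group stands right on a reacting atom, on both sides of the arrow. On the left it hangs off a ring carbon. On the right it hangs off a chain carbon between C3 and C9. C3 is the neighbour of C7, which puts the broken bond S1-C3 next to the group.

Right-hand side less left-hand side, taken between the reactant and the product, each at its lowest located minimum: that is either member's reaction energy; lower means further towards the negative; at 1.0 kcal/mol or less apart, two reaction energies are too close to call; structures are not part of the comparison: reactants and products are those optimised at B3LYP-D3(BJ)/def2-SVP for both levels; the reaction energies compared are electronic ones, for the gas phase.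

At B3LYP-D3(BJ)/def2-SVP the reaction energy of the 4-methoxyphenyl member is -4.3 kcal/mol and that of the tert-butyl member 0.6 kcal/mol: the 4-methoxyphenyl member is lower in reaction energy by 4.9 kcal/mol.

At ωB97M-V/def2-TZVP the 4-methoxyphenyl member shows a reaction energy of -0.1 kcal/mol, the tert-butyl member one of 6.6 kcal/mol; the two differ by 6.7 kcal/mol, with the 4-methoxyphenyl member the lower.

The difference, the tert-butyl member's reaction energy less the 4-methoxyphenyl member's, is itself a reaction energy: that of a formal exchange, the tert-butyl member's reaction run forwards and the 4-methoxyphenyl member's run backwards.

From B3LYP-D3(BJ)/def2-SVP to ωB97M-V/def2-TZVP, +4.2 kcal/mol is the shift of the 4-methoxyphenyl member's reaction energy and +6.0 kcal/mol that of the tert-butyl member's; that takes the difference from +4.9 kcal/mol to +6.7 kcal/mol: a change of 1.8 kcal/mol.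

For 120 counted pairs from 97 reactions of the class, the median shift of a reaction energy is 6.0 kcal/mol in size, the median change of a difference 1.1 kcal/mol; eight in ten differences change by 1.8 kcal/mol or less; a lower member can be named at B3LYP-D3(BJ)/def2-SVP in 87 pairs: at ωB97M-V/def2-TZVP the same member is lower in 77, the other in none, and the call is too close in 10; this pair is one of the pairs counted for the class.

Looking ahead to the next pair of this class, the difference at ωB97M-V/def2-TZVP can be put equal to the one at B3LYP-D3(BJ)/def2-SVP, a rule that is off by 1.8 kcal/mol or less eight times out of ten; the ranking is kept in 77 of 87 ranked pairs; single reaction energies are shifted at least twice as much, 6.0 kcal/mol against 1.1 kcal/mol in the median; the 1.8 kcal/mol reflects how the differences scatter, not how accurate either level is.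

The rule, applied to this pair, misses by 1.8 kcal/mol, within the 1.8 kcal/mol allowed; and the 4-methoxyphenyl member keeps the lower reaction energy from B3LYP-D3(BJ)/def2-SVP to ωB97M-V/def2-TZVP.

How often such an estimate holds was counted on some computed cases of the class; for further cases it may hold less often.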